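`c1n[nH]c(c(c1)-c1[c:9]c(c(cc1)F)N(C(C1[C@H](c2ccc(F)cc2)CC(N(C=1)C)=O)=O)C[CH:4]=[CH2:6])=O`

In the reactant, the radical carbon C9 of the aryl ring has two ring neighbours: the carbon bearing the amide nitrogen and the carbon bearing the pyridazinone ring. That same nitrogen carries the allyl group, with C4 as its inner alkene carbon and C6 as its terminal methylene. The step as drawn is `c1n[nH]c(c(c1)-c1[c:9]c(c(cc1)F)N(C(C1[C@H](c2ccc(F)cc2)CC(N(C=1)C)=O)=O)C[CH:4]=[CH2:6])=O>>CN1C=C(C(=O)N2C[CH:4][CH2:6][c:9]3c2c(ccc3-c2c(=O)[nH]ncc2)F)[C@@H](CC1=O)c1ccc(F)cc1`.

Which bonds change? C6-C9 forms and C6-C4 drops to a single bond, leaving the radical on C4. In kind, the step is an attack of an aryl radical on an allyl group that makes a six-membered ring.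

What should the barrier and the saddle point look like from the structures? The forecaster reasoned that an aryl radical was very reactive. It expected a small intrinsic barrier because a carbon-carbon sigma bond would form at the expense of a pi bond. The forecaster judged that the short tether and the twisted anilide nitrogen would add a penalty. Attack at the unsubstituted terminal carbon should be easy. An early transition state was expected, so the forming bond should remain long.

Now the saddle point. Its computed structure has a C6-C9 separation of 2.33 Å in the transition structure. The forecast of 2.30 Å for C6-C9 lay 0.03 Å too short.

And the alkene bond? The computation yields C6-C4 measuring 1.32 Å at the path's reactant end and C6-C4 at 1.35 Å at the saddle point.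

What does the product look like? Its geometry has C6-C9 measuring 1.51 Å at the path's product end and C6-C4 at 1.49 Å at the end of the path.

How high is the barrier? The source of both geometries and energies is a neural network potential named OrbMol v2. Energies are gas-phase electronic energy, counted from the reactant-side minimum. This step has a 4.4 kcal/mol barrier. The blind forecast of 8.0 kcal/mol for the barrier was 3.6 kcal/mol too high. The path was followed from a single starting conformer.

And the energy balance? The step comes out with a reaction energy that comes to -40.9 kcal/mol between the path's two minima. The potential imitates ωB97M-V with def2-TZVPD.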